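Take a look at the reaction as drawn, `[CH:1]#[N+:2][NH-:4].COC[CH:9]=[C:8](C)C>>COC[C@@H:9]1[CH:1]=[N:2][NH:4][C:8]1(C)C`, and ask what sits on each reacting atom. C1 carries one hydrogen and is triply bonded to N2, which has a formal plus charge. N4 carries one hydrogen and a formal minus charge. In the other partner, C9 carries a hydrogen and the methoxymethyl group, and C8 carries two methyl groups. Which bonds must form? C1-C9 and N4-C8, so a ring of five atoms closes: C1, N2, N4, C8 and C9. C9-C8 drops to a single bond. C1-N2, triple on the left, is double on the right.

As drawn, from left to right, this step is a 1,3-dipolar cycloaddition of a nitrile imine to an alkene.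

Now, how high is the barrier of this step? That sounds like one question, yet you have to settle two others with it. From which starting point do you count? And at which level do you work out the energies? Let us fix a frame for the moment: the setting, unless another is named: electronic energy, ωB97M-V/def2-TZVP//B3LYP-D3(BJ)/def2-SVP, the gas phase, with a barrier measured from the separated molecules. The calculation assigns this saddle point a 9.6 kcal/mol barrier at ωB97M-V/def2-TZVP//B3LYP-D3(BJ)/def2-SVP in the gas phase, in electronic energy, above the separated molecules.

Is that the barrier? It is one way of quoting it. The two partners also form a complex, a minimum at the reactant end of the path. Count from that minimum, and the same saddle point carries a 15.8 kcal/mol barrier at ωB97M-V/def2-TZVP//B3LYP-D3(BJ)/def2-SVP in the gas phase, in electronic energy, above the complex of the two partners. How far apart do the two zeros lie where the geometries were optimised?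

Counted from the complex of the two partners the barrier in electronic energy at B3LYP-D3(BJ)/def2-SVP in the gas phase is 9.6 kcal/mol higher than counted from the separated molecules. Keep basis-set superposition in mind: with a double-zeta basis, partners that sit close use each other's basis functions, so the complex and the saddle point both come out a few kcal/mol too low relative to the separated molecules.

Next, go back to the separated molecules as your zero and change the level alone. What does each one give? Across the levels, one set of structures, the saddle point and the minima on both sides as optimised at B3LYP-D3(BJ)/def2-SVP, gives a barrier in electronic energy above the separated molecules in the gas phase of 5.5 kcal/mol at B3LYP-D3(BJ)/def2-SVP, 12.1 kcal/mol at B3LYP/6-31G(d), 5.4 kcal/mol at PBE0-D3(BJ)/def2-SVP, 8.4 kcal/mol at ωB97X-D/def2-SVP and 9.6 kcal/mol at ωB97M-V/def2-TZVP. And how does each compare with the level of the geometry itself? Take them one at a time. To begin with, from B3LYP-D3(BJ)/def2-SVP to B3LYP/6-31G(d)//B3LYP-D3(BJ)/def2-SVP the barrier, counted from the separated molecules, rises by 6.6 kcal/mol; both barriers are in electronic energy in the gas phase. Then, from B3LYP-D3(BJ)/def2-SVP to ωB97X-D/def2-SVP//B3LYP-D3(BJ)/def2-SVP the barrier, counted from the separated molecules, rises by 2.9 kcal/mol; both barriers are in electronic energy in the gas phase. Lastly, from B3LYP-D3(BJ)/def2-SVP to PBE0-D3(BJ)/def2-SVP//B3LYP-D3(BJ)/def2-SVP the barrier, counted from the separated molecules, moves by 0.1 kcal/mol: the two values count as about the same; both barriers are in electronic energy in the gas phase.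

Where does the step lead, once the ring has closed? The step shows a -52.0 kcal/mol reaction energy at B3LYP-D3(BJ)/def2-SVP in the gas phase, in electronic energy, between the minima at the two ends of the path. The path ends with a -61.2 kcal/mol reaction energy at ωB97M-V/def2-TZVP//B3LYP-D3(BJ)/def2-SVP in the gas phase, in electronic energy, between the minima at the two ends of the path.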